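`N#CC[S@:3]([S:8][CH3:7])=[O:9]>>[CH2:7]=[S:8].N#CC[S:3][OH:9]`

`C[S@@:3]([S:8][CH3:7])=[O:9]>>[CH2:7]=[S:8].C[S:3][OH:9]`

The pair shown is made of two reactions of a single class: from left to right as drawn, a syn elimination of a thiosulfinate over five centres, giving a thiocarbonyl compound and a sulfenic acid each time.

Both reactions share the same reacting atoms: S3 carries O9 and S8, S8 carries C7, and C7 carries H7. In the cyanomethyl member and in the methyl member alike, one thiosulfinate stands on the left-hand side. On the right-hand side stand two molecules: the thiocarbonyl compound, which holds C7 and S8, and the sulfenic acid, which holds S3, O9 and H7. The right-hand side has the new bond H7-O9. H7-C7 breaks, and S8-S3 breaks. C7-S8 rises to a double bond. S3-O9 drops to a single bond. The thiocarbonyl compound is one and the same molecule in both members. The changed group is the one on S3: cyanomethyl in the cyanomethyl member, methyl in the methyl member. On the left-hand side it sits on S3, an atom whose bonds change, and on the right-hand side it sits on S3 in the sulfenic acid.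

A reaction energy is, for both members, the difference between the separate, relaxed molecules of the two sides, left-hand side subtracted from right-hand side; the level B3LYP-D3(BJ)/def2-SVP and electronic energy are common to the four reaction energies; structures are not part of the comparison: reactants and products are the gas-phase ones in both media; which member has the lower, that is the more negative, reaction energy is said only for differences above 1.0 kcal/mol.

In the gas phase the cyanomethyl member shows a reaction energy of 19.6 kcal/mol, the methyl member one of 21.3 kcal/mol; the two differ by 1.7 kcal/mol, with the cyanomethyl member the lower.

Taken in a conductor-like polarizable continuum model of toluene, the reaction energy is 18.6 kcal/mol in the cyanomethyl member's case and 20.5 kcal/mol in the methyl member's; the difference comes to 1.9 kcal/mol, and the lower value belongs to the cyanomethyl member.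

The methyl member's reaction energy less the cyanomethyl member's equals the energy of an exchange on paper, in which the methyl member's reaction runs forwards and the cyanomethyl member's backwards.

Putting the conductor-like model of toluene in place of the gas phase shifts the cyanomethyl member's reaction energy by -1.0 kcal/mol and the methyl member's by -0.8 kcal/mol; the difference reads +1.7 kcal/mol in the gas phase and +1.9 kcal/mol in the conductor-like model of toluene and so changes by 0.2 kcal/mol.

For 64 pairs from 51 reactions of the class, one reaction energy shifts by 1.2 kcal/mol and a pair's difference by 0.2 kcal/mol (median sizes); in eight pairs out of ten the difference changes by 0.7 kcal/mol at most; 52 pairs can be ranked in the gas phase, and in the conductor-like model of toluene the ranking is unchanged in 49, reversed in none and lost, as too close, in 3; that count includes this pair.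

For one more pair from the class, carry the difference in the gas phase over unchanged; eight times out of ten the difference in the conductor-like model of toluene lies within 0.7 kcal/mol of that; the ranking is kept in 49 of 52 ranked pairs; single reaction energies are shifted at least twice as much, 1.2 kcal/mol against 0.2 kcal/mol in the median; what is measured is the change of medium, not the error of the continuum model.

This pair's own difference changes by 0.2 kcal/mol between the two settings, within the rule's 0.7 kcal/mol; in the gas phase as in the conductor-like model of toluene, the lower reaction energy belongs to the cyanomethyl member.

How often such an estimate holds was counted on some computed cases of the class; for further cases it may hold less often.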